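`C[C@H:5]1[N:8]=[N:1][CH2:3][CH:2]=[C:7]1C(F)(F)F>>C/[CH:5]=[C:7](/C(F)(F)F)[CH:2]=[CH2:3].[N:8]#[N:1]`

`C[C@@H:5]1[N:8]=[N:1][CH2:3][CH:2]=[C:7]1Br>>C/[CH:5]=[C:7](/Br)[CH:2]=[CH2:3].[N:8]#[N:1]`

The pair shown is made of two reactions of a single class: from left to right as drawn, a retro-Diels-Alder loss of dinitrogen from a 3,6-dihydropyridazine to a diene each time.

What the trifluoromethyl member and the bromo member share is the ring. In each, the left-hand side is one molecule, a six-membered ring running C5, N8, N1, C3, C2, C7 and back to C5, with a methyl group on C5. The right-hand side of each holds two molecules: an open-chain diene with the carbons C5, C7, C2 and C3 in a row, and dinitrogen. The bond changes are the same for both members. C5-N8 breaks and C3-N1 breaks, so the right-hand side has no ring and N1 and N8 stand as a molecule of their own. C5-C7 rises to a double bond, C2-C3 rises to a double bond, and N1-N8 rises to a triple bond. C7-C2 drops to a single bond. The one group that changes is the one on C7: a trifluoromethyl group in the trifluoromethyl member, a bromine atom in the bromo member. On the left-hand side it sits on a ring carbon, bonded directly to C5. On the right-hand side it sits on the same carbon, now an inner carbon of the diene. On both sides, then, the group stands on an atom whose bonds change, one bond from C5 and two bonds from C3.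

Only the medium changes; the reaction energies stay electronic and at B3LYP-D3(BJ)/def2-SVP; both reaction energies are defined alike: the difference between the separate, relaxed molecules of the two sides, with the left-hand side subtracted; structures are not part of the comparison: reactants and products are the gas-phase ones in both media; lower means further towards the negative; at 1.0 kcal/mol or less apart, two reaction energies are too close to call.

In the gas phase, -30.3 kcal/mol is computed as the reaction energy of the trifluoromethyl member, -31.2 kcal/mol as that of the bromo member; the two differ by 0.9 kcal/mol: too close to call.

In a conductor-like polarizable continuum model of acetonitrile the reaction energy of the trifluoromethyl member is -27.4 kcal/mol and that of the bromo member -28.5 kcal/mol; the two differ by 1.1 kcal/mol, with the bromo member the lower.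

Run the bromo member's reaction forwards and the trifluoromethyl member's backwards, on paper: the energy of that exchange is the bromo member's reaction energy less the trifluoromethyl member's.

On going from the gas phase to the conductor-like model of acetonitrile the reaction energy of the trifluoromethyl member shifts by +2.9 kcal/mol, the one of the bromo member by +2.7 kcal/mol; with its sign, the difference is -0.9 kcal/mol before and -1.1 kcal/mol after the change, 0.2 kcal/mol apart.

For 315 pairs from 253 reactions of the class, the median shift of a reaction energy is 3.2 kcal/mol in size, the median change of a difference 0.4 kcal/mol; eight in ten differences change by 0.8 kcal/mol or less; of 240 pairs with a lower member in the gas phase, that member is still the lower in the conductor-like model of acetonitrile in 221, the other one in 1, and the call is too close in 18; this pair was itself counted.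

Given a further pair from this class, the difference in the conductor-like model of acetonitrile can be put equal to the one in the gas phase, a rule that is off by 0.8 kcal/mol or less eight times out of ten; the ranking is kept in 221 of 240 ranked pairs; the 0.4 kcal/mol of a difference compares with 3.2 kcal/mol for a reaction energy on its own: at least double; the accuracy of the continuum model is not what these counts test.

This pair's own difference changes by 0.2 kcal/mol between the two settings, within the rule's 0.8 kcal/mol; the call is too close in the gas phase; in the conductor-like model of acetonitrile the lower reaction energy belongs to the bromo member.

How often such an estimate holds was counted on some computed cases of the class; for further cases it may hold less often.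

The gas-phase reaction energies are better taken from ωB97M-V/def2-TZVP, which on the same geometries gives -35.4 kcal/mol for the trifluoromethyl member and -36.1 kcal/mol for the bromo member.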